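On the reactant side of `C[C:2]1(C)C[C:9]1(N)[O:5][C:8](=O)O>>C[C:2](C)(C[C:9](N)=[O:5])[C:8](=O)O`, C2 bears two methyl groups and C9 bears an amino group and the oxygen O5, and neither carbon carries a hydrogen. This step is classed by the bonds that change in it: a carbon-carbon bond forms, a carbon-carbon bond breaks, a carbon-oxygen bond breaks and a carbon-oxygen single bond becomes a double bond; the other members are steps that start from one molecule, taken from two public data sets and computed anew, that share this pattern. For the class it counts which bonds change and which of them share an atom, nothing else in the molecule; no member has more than 10 non-hydrogen atoms. The reactant is a cyclopropane whose three ring members are C2, C9 and a methylene carbon, with C2 and C9 directly bonded to each other. The substituent through O5 is a monoester of carbonic acid: O5 links C9 to C8, and C8 also carries a carbonyl oxygen and a hydroxyl group, which gives C8 three oxygen neighbours. Reactant and product are neutral isomers, each with six carbon atoms. The C9-C2 bond breaks and the cyclopropane opens. The C8-O5 bond breaks as well, which parts C8 from the oxygen that tied it to C9. The new bond C2-C8 forms, and C9-O5 rises to a double bond. These four bonds run round C2, C9, O5 and C8, and at the saddle point these reacting atoms form a ring of four atoms. The product is an open chain. C2 now bears a carboxylic acid group, whose carbon is C8, and C9 is the carbonyl carbon of a primary amide, with O5 as its carbonyl oxygen. C2 and C9 are now linked through the methylene carbon alone. Counted from the minimum at the reactant end of the path: electronic energies, gas phase, geometries from B3LYP-D3(BJ)/def2-SVP throughout. At B3LYP-D3(BJ)/def2-SVP this step's barrier is 52.3 kcal/mol, at ωB97M-V/def2-TZVP 57.0 kcal/mol: a move by +4.7 kcal/mol. Eight of ten of the 107 steps of its class computed alike show a move between +0.7 kcal/mol and +5.0 kcal/mol, with a median of +3.0 kcal/mol: this step lies inside that span. An estimate for a next step of the class computed alike: its barrier at B3LYP-D3(BJ)/def2-SVP and the class's median on top, 2.3 kcal/mol either way, for the barrier at ωB97M-V/def2-TZVP; eight of ten or more of the counted steps bear that out. Taken as it is, this step's barrier at B3LYP-D3(BJ)/def2-SVP misses the one at ωB97M-V/def2-TZVP by 4.7 kcal/mol; once the median is added the distance is 1.7 kcal/mol (the sum: 55.3 kcal/mol): within the allowance. The 107 steps counted include this step.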